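Only the structures were open to the forecaster, along with the bonds that change, the level, the medium and the quantities to be estimated; it saw no number of the calculation. The reaction as drawn is `N#Cc1cccc([C@:3]2(c3ccccc3)[CH2:4][C:1](=O)[O:2]2)c1>>N#Cc1cccc([C:3](c2ccccc2)=[CH2:4])c1.O=[C:1]=[O:2]`. The reactant holds a ring of four members, made up of C3, C4, C1 and O2. C3 bears a phenyl group and a second phenyl ring with a cyano group in the meta position. C4 is a methylene carbon between C3 and C1, C1 bears the carbonyl oxygen, and O2 links C1 back to C3. Two ring bonds break, C3-O2 and C4-C1, while C4-C3 rises to a double bond and O2-C1 rises to a double bond. The step drawn here, read from left to right, is a loss of carbon dioxide from a beta-lactone ([2+2] cycloreversion to an alkene).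

The forecaster reasoned that stretching C3-O2 would place positive charge on C3 and that both aryl rings would stabilise it. It expected O2 to become a carboxylate-like oxygen. It thought that the cyano group would weaken this stabilisation somewhat and that the unsubstituted phenyl group would compensate. From this the forecaster concluded that C3-O2 would be far along its rupture at the transition state and that C4-C1 would lag, with only a modest stretch. The forecaster reasoned that the four-membered ring would lower the cost of distortion and that the two aryl groups on C3 would lower it further. It thought that the absence of solvent would keep the barrier from falling too low. From these factors the forecaster inferred a figure for the free-energy barrier. The forecaster concluded that a transition state with one bond well broken and the other barely perturbed would count as central.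

The optimised structures come next, starting with the carbon-oxygen bond of the ring. The optimised reactant has C3-O2 measuring 1.47 Å at the reactant end of the path, and the saddle point has C3-O2 measuring 2.29 Å at the transition state. The forecast of 2.10 Å for C3-O2 is 0.19 Å shorter than the calculated value. The carbon-carbon bond of the ring is the second to examine. Its two structures show C4-C1 measuring 1.52 Å at the reactant end of the path and C4-C1 measuring 1.67 Å at the transition state. The forecast of 1.68 Å for C4-C1 is 0.01 Å longer than the calculated value and counts as a hit.

The next question is how much of each bond remains at the saddle point. The bond orders are of Wiberg's kind, in the IAO basis and the charges are IAO charges, at B3LYP-D3(BJ)/def2-SVP. For the two ring bonds that break, the bond order of C4-C1 at the transition state, 0.70, is larger than that of C3-O2, 0.14. In the same structure the other two ring bonds show a bond order of 1.15 for C4-C3 at the transition state and a bond order of 1.47 for O2-C1. In terms of progress, C3-O2 has made 84% of its change in bond order, and C4-C1 has made 27% of its change in bond order. On average the two breaking bonds stand at 56% of their change in bond order. The blind forecast that the transition state would be central holds: this is a central transition state. As for the course of the reaction, the path has a single stage, and along the path C3-O2 changes before C4-C1.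

The atomic charges of the ring come next. The ring oxygen carries -0.37 e on O2 at the reactant end of the path and -0.55 e on O2 at the transition state. The carbon bearing the two aryl groups carries 0.22 e on C3 at the reactant end of the path and 0.21 e on C3 at the transition state. The methylene carbon carries -0.33 e on C4 at the reactant end of the path and -0.36 e on C4 at the transition state. The carbonyl carbon carries 0.53 e on C1 at the reactant end of the path and 0.55 e on C1 at the transition state.

What remains is the energy of the step. Barriers are counted from the reactant at its lowest located minimum; unless something else is named they are given in free energy (low modes after Grimme, 1 M), in the gas phase, at ωB97M-V/def2-TZVP//B3LYP-D3(BJ)/def2-SVP. For the step as a whole the calculation finds a -22.5 kcal/mol reaction energy in free energy (low modes after Grimme, 1 M) between the separate, relaxed molecules of the two sides at ωB97M-V/def2-TZVP//B3LYP-D3(BJ)/def2-SVP in the gas phase. How high is the climb to the saddle point? In the calculation, keeping the structures of the saddle point and of the minima on both sides as B3LYP-D3(BJ)/def2-SVP gave them, the barrier in free energy (low modes after Grimme, 1 M) above the reactant at its lowest located minimum in the gas phase is 26.4 kcal/mol at B3LYP-D3(BJ)/def2-SVP, 33.5 kcal/mol at M06-2X/6-311+G(d,p), 33.8 kcal/mol at M06-2X/def2-TZVP, 36.0 kcal/mol at ωB97X-D/def2-SVP and 33.9 kcal/mol at ωB97M-V/def2-TZVP. The blind forecast of 29.0 kcal/mol for the barrier in free energy (low modes after Grimme, 1 M) above the reactant at its lowest located minimum at ωB97M-V/def2-TZVP//B3LYP-D3(BJ)/def2-SVP in the gas phase lies 4.9 kcal/mol under the calculated value.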